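What happens in `CCOC(=O)[C:3]1=[CH:8][CH:5]=[CH:2][CH2:6][S:9]1>>CCOC(=O)[C:3](/[CH:8]=[CH:5]\[CH:2]=[CH2:6])=[S:9]`, and what is the barrier of this step?

S9-C6 is the bond that has to break. S9-C3, C5-C8 and C6-C2 each rise to a double bond, while C8-C3 and C2-C5 each drop to a single bond. The step drawn here, read from left to right, is a six-electron ring opening of a 2H-thiopyran, in which the bond from sulfur to the saturated ring carbon breaks, to an open-chain thiocarbonyl compound with a cis middle double bond. The reactant is a six-membered ring of S9, C3, C8, C5, C2 and C6, one sulfur and five carbons. C3 carries the ethyl ester group and holds S9 by a single bond and C8 by a double bond. C8 and C5, with one hydrogen each, are joined by a single bond, and C5 and C2 share the other ring double bond, with one hydrogen on C2. C6 is the methylene carbon of the ring, with two hydrogens, bonded to C2 and S9. The product is an open chain. C3 now bears the ester group, a sulfur held by a double bond, and the chain through C8. The double bond between C8 and C5 is the cis one, and C6 is a methylene end of the chain.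

Counted from the reactant at its lowest located minimum: electronic energies, gas phase, geometries from B3LYP-D3(BJ)/def2-SVP throughout. This step's barrier reads 28.4 kcal/mol at B3LYP/def2-SVP and 28.5 kcal/mol at B3LYP-D3(BJ)/def2-SVP, a move by +0.1 kcal/mol. In its class 290 steps are computed alike, median move +0.1 kcal/mol; eight of ten of those steps lie between -0.1 kcal/mol and +0.5 kcal/mol: this step lies inside that span. The class's median move is small, +0.1 kcal/mol, so it is the allowance that counts; for a next step computed alike, put the B3LYP-D3(BJ)/def2-SVP barrier at the B3LYP/def2-SVP barrier plus the class's median, allowance 0.4 kcal/mol: eight of ten or more of the counted steps lay inside. By themselves this step's two barriers differ by 0.1 kcal/mol; the median puts the sum at 28.5 kcal/mol, a distance of 0.0 kcal/mol: within the allowance. This step belongs to the 290 steps counted. With the geometries unchanged, a better level, ωB97M-V/def2-TZVP, gives this step a barrier of 35.7 kcal/mol.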